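Take a look with me at what sits on and next to the reacting atoms in this reaction: `c1cncc(-c2cccc([C:4]3=[CH:3][C:6](=[O:1])[C:9](=[O:8])[O:5]3)c2)c1>>c1cncc(-c2cccc([C:4]([CH:3]=[C:6]=[O:1])=[O:5])c2)c1.[C-:9]#[O+:8]`. As drawn, from left to right, this step is a loss of carbon monoxide from a furan-2,3-dione to an alpha-oxoketene. What do you see in the reactant, `[O:1]=[C:6]1[CH:3]=[C:4](c2cccc(-c3cccnc3)c2)[O:5][C:9]1=[O:8]`? You see a five-membered ring of four carbons and one oxygen: C4, C3, C6, C9 and O5. C6 carries the exocyclic oxygen O1 and C9 carries the exocyclic oxygen O8, so the ring holds two neighbouring carbonyl groups. O5 links C9 to C4. What does C4 bear? It bears an aryl group: a benzene ring with, in the meta position, a pyridine ring bonded through the carbon meta to its nitrogen. C3 bears one hydrogen and is joined to C4 by a double bond.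

Which bonds break? Two do, O5-C9 and C9-C6, and both belong to C9. So C9 departs with O8 as carbon monoxide, `[C-:9]#[O+:8]`, and the ring opens. C9-O8 is drawn as a double bond in the ring and as a triple bond in the small product. And what remains of the ring? It remains as the open chain of `[O:1]=[C:6]=[CH:3][C:4](=[O:5])c1cccc(-c2cccnc2)c1`. O5-C4 rises to a double bond, C3-C4 drops to a single bond, and C6-C3 rises to a double bond. C4 is now a ketone carbon that still bears the aryl group, C3 still bears its hydrogen, and C6 is the central carbon of the ketene, drawn with a double bond to O1 in both structures. Geometries from B3LYP-D3(BJ)/def2-SVP; on them electronic energies in the gas phase, barriers from the reactant at its lowest located minimum. From B3LYP-D3(BJ)/def2-SVP to B3LYP-D3(BJ)/def2-TZVP this step's barrier goes from 28.3 kcal/mol to 25.2 kcal/mol: by -3.1 kcal/mol. Among the 219 steps of its class computed alike the median move is -3.4 kcal/mol; between -4.3 kcal/mol and -2.9 kcal/mol lie eight of ten: this step lies inside that span. For a next step of this class computed alike: add the class's median to the barrier at B3LYP-D3(BJ)/def2-SVP and allow for 0.9 kcal/mol: so near the sum came to the barrier at B3LYP-D3(BJ)/def2-TZVP in eight of ten or more of these steps. For this step the sum is 24.9 kcal/mol and the barrier at B3LYP-D3(BJ)/def2-TZVP 25.2 kcal/mol: 0.3 kcal/mol apart, within the allowance.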